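Look at the drawn reaction first: `N#CC[N:7]=[N+:9]=[N-:8].CC(=O)OC[C:1]#[C:3]C>>CC(=O)OC[c:1]1[n:7](CC#N)[n:9][n:8][c:3]1C`. The partner azide in the second case gives `Fc1ccc([N:7]=[N+:9]=[N-:8])cc1.CC(=O)OC[C:1]#[C:3]C>>CC(=O)OC[c:1]1[n:7](-c2ccc(F)cc2)[n:9][n:8][c:3]1C`. Both azides meet the same alkyne, `C[C:3]#[C:1]COC(C)=O`. Its C1 carries a methylene with the acetate ester on it, and its C3 carries a methyl group. In the drawn products N7 bonds to C1 and N8 bonds to C3, so two bonds form and N9 ends up in the ring between N7 and N8. The one change sits on N7, an atom that gains a bond: `N#CCN=[N+]=[N-]` has a cyanomethyl group there, and `[N-]=[N+]=Nc1ccc(F)cc1` has a 4-fluorophenyl group.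

The forecaster assumed the alkyne to be a neutral partner, so the group on N7 should settle the comparison. The forecaster reasoned that the aryl ring would lose part of its conjugation with the azide on bending at N7. It argued that the flat ring would also have to sit close to the ester arm on C1. The forecaster expected the cyano group to pull on N7 through one carbon and to leave the azide a better acceptor toward the alkyne. It reasoned that the cyanomethyl group would have no conjugation to sacrifice and would take up less room beside that arm. The forecaster concluded that the cyanomethyl member would have the lower barrier, and it also judged how wide the gap would be.

The level is ωB97M-V/def2-TZVP//B3LYP-D3(BJ)/def2-SVP in the gas phase, the energies are given in electronic energy and a barrier is counted from the separated molecules, unless something else is named. On the ranking of the two members, the blind forecast that the cyanomethyl member would have the lower barrier holds: the barrier in electronic energy above the separated molecules at ωB97M-V/def2-TZVP//B3LYP-D3(BJ)/def2-SVP in the gas phase for the 4-fluorophenyl member, 17.4 kcal/mol, is higher than that for the cyanomethyl member, 16.1 kcal/mol. The blind forecast of 1.5 kcal/mol for the gap by which the cyanomethyl member would lie below the other, both barriers taken in electronic energy above the separated molecules at ωB97M-V/def2-TZVP//B3LYP-D3(BJ)/def2-SVP in the gas phase, came out 0.2 kcal/mol too large, which counts as a hit. In the calculation, the barrier in electronic energy above the separated molecules at ωB97M-V/def2-TZVP//B3LYP-D3(BJ)/def2-SVP in the gas phase of the 4-fluorophenyl member lies 1.3 kcal/mol above that of the cyanomethyl member.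

Now the transition states, taking N7-C1 on the changed nitrogen and then N8-C3 at the other end of the azide. The bond orders are of Wiberg's kind, in the IAO basis, at B3LYP-D3(BJ)/def2-SVP. The transition state is early in both members. At the transition state of the cyanomethyl member, N8-C3 and N7-C1 are about equally far along, and N8-C3 and N7-C1 are about equally far along at the transition state of the 4-fluorophenyl member. Across the pair, the two members are about the same in the mean share of their change in bond order that the two forming bonds have made, the share of its change in bond order that N7-C1 has made, the share of its change in bond order that N8-C3 has made and the synchronicity, all at the transition state.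

The step ends in the ring products `CC(=O)OCc1c(C)nnn1CC#N` and `CC(=O)OCc1c(C)nnn1-c1ccc(F)cc1`, and the reaction energy in electronic energy between the separate, relaxed molecules of the two sides at ωB97M-V/def2-TZVP//B3LYP-D3(BJ)/def2-SVP in the gas phase for the cyanomethyl member, -77.3 kcal/mol, is lower than that for the 4-fluorophenyl member, -73.2 kcal/mol. The calculation holds a second pair of barriers: the barrier in electronic energy above the separated molecules at B3LYP-D3(BJ)/def2-SVP in the gas phase for the cyanomethyl member, 8.4 kcal/mol, is lower than that for the 4-fluorophenyl member, 11.2 kcal/mol.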